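Exam question: follow the reaction `C[N-:4][N+:1]#[C:8]c1ccc(F)cc1.COC[C:9]#[N:3]>>COC[c:9]1[n:4](C)[n:1][c:8](-c2ccc(F)cc2)[n:3]1` along its path from the reactant end to the product end.

Answer: the ring in which the bonds change has five atoms, which read round in the order C8, N1, N4, C9, N3 and back to C8. Three of them come from `C[N-:4][N+:1]#[C:8]c1ccc(F)cc1`, where they form an open chain with N1 at its centre: N4 carries the methyl group and the formal negative charge, N1 carries the formal positive charge, and C8 carries the fluorophenyl group. The other two come from `COC[C:9]#[N:3]`, where C9 carries the methoxymethyl group and N3 is the terminal nitrogen of the cyano group. Two bonds form, C8-N3 and N4-C9, and these close the ring of `COC[c:9]1[n:4](C)[n:1][c:8](-c2ccc(F)cc2)[n:3]1`. In that drawn ring the methyl group stands on N4, the fluorophenyl group on C8 and the methoxymethyl group on C9, while N1 and N3 carry no substituent. C8-N1 and N3-C9 are drawn as triple bonds on the left and as ring bonds on the right. The fluorine and the ether oxygen stand outside the ring of five atoms, and neither of them takes part in a bond that forms. As drawn, from left to right, this step is a 1,3-dipolar cycloaddition of a nitrile imine to a cyano group.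

The structures leave three matters open: where on the path the transition state lies, how high the barrier is, and what reaction energy the step has. The path runs in one stage. For the energies that come next, unless something else is named, barriers are counted from the complex of the two partners and given in electronic energy, in the gas phase, at B3LYP-D3(BJ)/def2-SVP. For the bonds, charges are IAO charges and bond orders are Wiberg bond orders in the IAO basis.

Where does the transition state lie? 31% of the stretch of the path in which the bonds change lies before the transition state. The atoms to look at there are C8 and N3, then N4 and C9. 31% of the way along the stretch of the path in which the bonds change, the electronic energy at B3LYP-D3(BJ)/def2-SVP in the gas phase lies 9.6 kcal/mol above the complex of the two partners; C8-N3 measures 2.20 Å (bond order 0.24), N4-C9 measures 2.25 Å (0.23).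

Is this transition state early or late? Early or late is judged here by the bond orders: on average the two forming bonds have come 18% of their way at the transition state (early under 40%, late over 60%), which makes it early; the place on the way, in per cent of the stretch, is a second measure.

How high is the barrier? The climb comes out as a 9.6 kcal/mol barrier at B3LYP-D3(BJ)/def2-SVP in the gas phase, in electronic energy, above the complex of the two partners. Beside it stands an 11.2 kcal/mol barrier at ωB97M-V/def2-TZVP//B3LYP-D3(BJ)/def2-SVP in the gas phase, in electronic energy, above the complex of the two partners.

Look next at C8-N3 and N4-C9 once more, now close to the far edge of the stretch. 99% of the way along the stretch of the path in which the bonds change, the electronic energy at B3LYP-D3(BJ)/def2-SVP in the gas phase lies 56.8 kcal/mol below the complex of the two partners; C8-N3 measures 1.42 Å (bond order 1.22), N4-C9 measures 1.42 Å (1.20). From the point at 99% of that stretch the energy has 19.0 kcal/mol yet to fall to the minimum at the product end of the path. The calculation gives a reaction energy of -75.8 kcal/mol at B3LYP-D3(BJ)/def2-SVP in the gas phase, in electronic energy, between the minima at the two ends of the path.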